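`CC[CH:8]=[N+:3]=[N-:5].CC(=O)OC[C:2]#[C:4]C`

The question is where the transition state of this reaction lies on its path and how high the barrier is.

The reacting atoms form a ring of five atoms at the transition state: C8, N3, N5, C2 and C4, in turn. The reaction as drawn is `CC[CH:8]=[N+:3]=[N-:5].CC(=O)OC[C:2]#[C:4]C>>CC[C@H:8]1[N:3]=[N:5][C:2](COC(C)=O)=[C:4]1C`. As drawn, from left to right, this step is a 1,3-dipolar cycloaddition of a diazo compound to an alkyne.

In `CC[CH:8]=[N+:3]=[N-:5]`, C8 carries an ethyl group and a hydrogen and is double-bonded to N3, which bears the formal positive charge. N5 stands at the end of the chain, double-bonded to N3, and bears the formal negative charge. In `CC(=O)OC[C:2]#[C:4]C`, a triple bond joins C2 and C4. C2 carries a methylene group attached to the oxygen of the ester group, and C4 carries a methyl group. The ester, ethyl and methyl groups lie outside the ring of reacting atoms, and the step as drawn makes or breaks no bond in them.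

As drawn, C8 meets C4, the alkyne carbon with the methyl group, and N5 meets C2, the alkyne carbon with the methylene group. Two bonds form, C8-C4 and N5-C2, and these close the ring. C8-N3 drops to a single bond, and C4-C2 drops to a double bond. In the product `CC[C@H:8]1[N:3]=[N:5][C:2](COC(C)=O)=[C:4]1C`, N3 and N5 are joined by a double bond, as are C2 and C4. C8 there carries four different groups: the hydrogen, the ethyl group, N3 and C4.

To follow the path, the level is B3LYP-D3(BJ)/def2-SVP in the gas phase, the energies are given in electronic energy and a barrier is counted from the complex of the two partners, unless something else is named. The bond orders are of Wiberg's kind, in the IAO basis.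

How long are C8-C4 and N5-C2 on the way up, and what are their bond orders? 25% into the stretch of the path in which the bonds change, the electronic energy at B3LYP-D3(BJ)/def2-SVP in the gas phase stands at 18.9 kcal/mol above the complex of the two partners; C8-C4 is 2.33 Å long (bond order 0.22), N5-C2 is 2.41 Å long (0.17).

Where does the transition state lie? 31% of the stretch of the path in which the bonds change lies before the transition state. Judged by how far the bond changes have come at the transition state, 25% on average (under 40% early, over 60% late), the transition state is early; the per cent of the stretch says where it lies on the way, which is another measure.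

How high is the barrier? The calculation gives a barrier of 19.3 kcal/mol in electronic energy above the complex of the two partners at B3LYP-D3(BJ)/def2-SVP in the gas phase. Beside it stands a barrier of 20.1 kcal/mol in electronic energy above the complex of the two partners at ωB97M-V/def2-TZVP//B3LYP-D3(BJ)/def2-SVP in the gas phase. The path has a single stage.

The bonds to read again are C8-C4 and N5-C2. 97% into the stretch of the path in which the bonds change, the electronic energy at B3LYP-D3(BJ)/def2-SVP in the gas phase stands at 32.2 kcal/mol below the complex of the two partners; C8-C4 is 1.55 Å long (bond order 0.98), N5-C2 is 1.56 Å long (0.98). From the point at 97% of that stretch the energy has 16.2 kcal/mol yet to fall to the minimum at the product end of the path. The step has a -48.4 kcal/mol reaction energy in electronic energy between the minima at the two ends of the path at B3LYP-D3(BJ)/def2-SVP in the gas phase.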